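`C[C:9]1=[C:3](C2CCC2)[CH2:4][O:6][S@:1](=O)[CH2:8]1`

What is the barrier of the step drawn below, and how many different numbers can its one saddle point carry?

The six-membered ring of the reactant holds S1, O6, C4, C3, C9 and C8. C3 and C9 share the ring double bond; C3 bears a cyclobutyl group and C9 a methyl group. Next to them stand two methylene carbons: C4 carries O6, and C8 carries S1. S1 also bears an oxygen outside the ring. The step as drawn is `C[C:9]1=[C:3](C2CCC2)[CH2:4][O:6][S@:1](=O)[CH2:8]1>>C[C:9]([C:3](C1CCC1)=[CH2:4])=[CH2:8].O=[S:1]=[O:6]`. As drawn, from left to right, this step is a retro-hetero-Diels-Alder loss of sulfur dioxide from a sultine to a diene.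

Two bonds break: C8-S1 and C4-O6. C8-C9 and C3-C4 each rise to a double bond, C9-C3 drops to a single bond, and O6-S1 rises to a double bond. The transition state is endo, and its reacting atoms form a ring of six atoms.

How high does this saddle point stand? Does the number move with the kind of energy? Does it move with the starting point of the count?

Here the level is ωB97M-V/def2-TZVP//B3LYP-D3(BJ)/def2-SVP in the gas phase, energies are told in electronic energy and a barrier is measured from the reactant at its lowest located minimum, save where something else is named. The calculation gives the step a 21.7 kcal/mol barrier in electronic energy above the reactant at its lowest located minimum at ωB97M-V/def2-TZVP//B3LYP-D3(BJ)/def2-SVP in the gas phase.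

Zero-point energy is the vibrational energy that a molecule keeps even in its lowest vibrational state. With this term included, the computed step has a 20.2 kcal/mol barrier in electronic energy with zero-point energy above the reactant at its lowest located minimum at ωB97M-V/def2-TZVP//B3LYP-D3(BJ)/def2-SVP in the gas phase.

Enthalpy comes next, and it brings a 20.1 kcal/mol barrier in enthalpy above the reactant at its lowest located minimum at ωB97M-V/def2-TZVP//B3LYP-D3(BJ)/def2-SVP in the gas phase. Seen as a shift, at B3LYP-D3(BJ)/def2-SVP in the gas phase, enthalpy in place of electronic energy lowers the barrier, counted from the reactant at its lowest located minimum, by 1.6 kcal/mol.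

Free energy is the next kind, and the step then has a 20.6 kcal/mol barrier in free energy (harmonic, 1 atm) above the reactant at its lowest located minimum at ωB97M-V/def2-TZVP//B3LYP-D3(BJ)/def2-SVP in the gas phase.

What does the treatment of the low modes do? The computed value is a 20.4 kcal/mol barrier in free energy (low modes after Grimme, 1 atm) above the reactant at its lowest located minimum at ωB97M-V/def2-TZVP//B3LYP-D3(BJ)/def2-SVP in the gas phase.

And the standard state? The step has a 20.6 kcal/mol barrier in free energy (harmonic, 1 M) above the reactant at its lowest located minimum at ωB97M-V/def2-TZVP//B3LYP-D3(BJ)/def2-SVP in the gas phase, and beside it stands a 20.4 kcal/mol barrier in free energy (low modes after Grimme, 1 M) above the reactant at its lowest located minimum at ωB97M-V/def2-TZVP//B3LYP-D3(BJ)/def2-SVP in the gas phase.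

From where is the barrier counted? One molecule enters this step, and every count so far starts from the reactant at its lowest located minimum. The minimum at the reactant end of the path is a second starting point. From it the calculation gives a 20.2 kcal/mol barrier in electronic energy above the minimum at the reactant end of the path at ωB97M-V/def2-TZVP//B3LYP-D3(BJ)/def2-SVP in the gas phase.

Where does the step lead? The products are the diene `C=C(C)C(=C)C1CCC1` and sulfur dioxide `O=S=O`.

The path shows a 4.9 kcal/mol reaction energy in electronic energy between the minima at the two ends of the path at B3LYP-D3(BJ)/def2-SVP in the gas phase.

The step has a 3.3 kcal/mol reaction energy in electronic energy between the minima at the two ends of the path at ωB97M-V/def2-TZVP//B3LYP-D3(BJ)/def2-SVP in the gas phase.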